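Each of the two reacting carbons of the alkyne carries one ethyl group, and the boron of its partner carries two methyl groups and one hydrogen, in the step `CC[C:3]#[C:4]CC.C[BH:6]C>>CC/[C:3](=[CH:4]\CC)[B:6](C)C`. The step drawn here, read from left to right, is a hydroboration of an alkyne by a free monomeric borane, boron and hydrogen adding to one side over four centres.

I go through this drawing the way I go through any scheme before planning a reaction. Start with the alkyne. It is a straight chain of six carbons with the triple bond in the middle, between C3 and C4. Neither C3 nor C4 bears a hydrogen. Next to each of them sits a methylene group, and each methylene ends in a methyl group. The molecule reads the same from either end, so the two alkyne carbons carry identical groups. Whichever end takes the boron, the product has the same connectivity.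

Now the borane. B6 has three bonds: two to methyl carbons and one to H6. It carries no formal charge as drawn, and neither does anything else in the scheme. No ring appears in either reactant or in the product.

Three drawn bonds form or break. C3-B6 forms, so the boron ends up on an alkyne carbon. C4-H6 forms, so the hydrogen that sat on boron ends up on the other alkyne carbon. B6-H6 breaks. All of this belongs to the one step, and nothing leaves: every atom of the two reactants is in the product, which has eight carbons and one boron. The C3-C4 link goes from a triple bond in the alkyne to a double bond in the product.

Then read the product. C3 bears its ethyl group and B6, and C4 bears its ethyl group and the former H6. B6 keeps both methyl groups, and its third bond now goes to C3 in place of H6. Across the C3-C4 double bond, B6 and H6 are drawn on one side and the two ethyl groups on the other.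

What remains to ask is where the saddle point stands between the two ends of the path, and where this step stands among others of its class.

How far a bond has come means the share that it has made of its change in Wiberg bond order between the path's two ends; energies are electronic, at B3LYP-D3(BJ)/def2-SVP, in the gas phase, counted from the complex of the two partners. 4.6 kcal/mol is the barrier, -41.2 kcal/mol the reaction energy. The saddle point has C3-B6 at 1.73 Å (bond order 0.59), C4-H6 at 1.77 Å (bond order 0.15) and B6-H6 at 1.26 Å (bond order 0.73). 31%: so far, on the mean, the three forming and breaking bonds have come at the saddle point; over 92 steps of the class, computed alike, the median is 28%, and the middle eight tenths run from 21% to 34%: this step lies inside that span. Up to a reaction energy of -48.9 kcal/mol, their median, these steps make up the more downhill half, with saddle points at a median of 26%; the other half at 29%: 3 points apart, the more downhill half the less far along, but step by step the tie is weak (a correlation of +0.27 between reaction energy and progress; under +0.50): in this class the two halves do not part clearly; this step is of the less downhill half. Beside two other classes computed alike, from the most downhill on, each with its median reaction energy and the median of how far the bonds have come at its saddle points: this step's class, 92 steps: -48.9 kcal/mol, 28%; a rearrangement of an isocyanide to a nitrile, 195 steps: -19.3 kcal/mol, 61%; an electrocyclic ring opening of a cyclobutenone to a vinylketene, 709 steps: -1.0 kcal/mol, 59%. In this step's class the bonds have come within 7 points of the class's median in eight of ten or more of the steps: so much to allow for on a next step of the class.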